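Look at the four-membered ring with me. On seeing `O=[C:3]1[O:4][CH2:7][C@H:2]1c1ccccn1`, the forecaster thought of a ring that splits across into two pieces in a single step. What can you read off the drawing yourself? C2 carries the pyridyl group and is bonded to C3 and to C7. C3 is the acyl carbon, O4 is the ring oxygen next to it, and C7 is the methylene carbon that closes the ring back to C2. The products are `O=[C:3]=[CH:2]c1ccccn1` and `[CH2:7]=[O:4]`. For that to happen C2-C7 breaks and O4-C3 breaks, while C2-C3 rises to a double bond and C7-O4 rises to a double bond.

How did the reasoning go from there? The forecaster argued that a splitting of this kind is formally forbidden, and it reasoned that the climb would therefore stay costly whatever the opening of the small ring gives back. The forecaster reasoned that the pyridyl group on C2 could spread out whatever negative or radical character builds up there as the carbon-carbon bond stretches. From this the forecaster inferred that C2-C7 should be the bond stretched further at the saddle point. The acyl-oxygen bond was expected to be stretched too, but by a smaller amount. To the forecaster both bonds would be clearly elongated yet still unbroken, with the two new double bonds still unfinished. The forecaster concluded that the saddle point should lie past the midpoint of the path, so it should count as late.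

Now you can turn to the optimised structures, and geometry comes ahead of energy. Start with the carbon-carbon bond of the ring. The path begins with C2-C7 measuring 1.53 Å at the reactant end of the path, and the saddle point has C2-C7 measuring 2.50 Å at the transition state. On that distance, the forecast of 2.20 Å for C2-C7 is 0.30 Å shorter than the calculated value.

What about the bond between the ring oxygen and the acyl carbon? In the starting lactone you find O4-C3 measuring 1.36 Å at the reactant end of the path. At the top of the path the calculation has O4-C3 measuring 1.59 Å at the transition state. The forecast of 1.90 Å for O4-C3 is 0.31 Å longer than the calculated value.

How high is the climb? You need a convention for the energies at this point: barriers are counted from the minimum at the reactant end of the path; unless something else is named they are given in electronic energy, in the gas phase, at ωB97M-V/def2-TZVP//B3LYP-D3(BJ)/def2-SVP. The functional matters for the figure you quote, and you can see it here: on the geometries optimised at B3LYP-D3(BJ)/def2-SVP, the saddle point's and those of the minima on both sides, the barrier in electronic energy above the minimum at the reactant end of the path in the gas phase comes to 50.9 kcal/mol at B3LYP-D3(BJ)/def2-SVP, 48.4 kcal/mol at B3LYP-D3(BJ)/def2-TZVP, 61.6 kcal/mol at ωB97X-D/def2-SVP, 59.1 kcal/mol at ωB97X-D/def2-TZVP and 59.0 kcal/mol at ωB97M-V/def2-TZVP. The medium is a further question you may ask. In the polar continuum, going from the gas phase to a conductor-like polarizable continuum model of acetonitrile at B3LYP-D3(BJ)/def2-SVP, in electronic energy, lowers the barrier, counted from the reactant at its lowest located minimum, by 1.4 kcal/mol. The other end of the path gives you a reaction energy of 32.0 kcal/mol in electronic energy between the minima at the two ends of the path at ωB97M-V/def2-TZVP//B3LYP-D3(BJ)/def2-SVP in the gas phase. The value to set against the estimate is a barrier of 59.0 kcal/mol in electronic energy above the minimum at the reactant end of the path at ωB97M-V/def2-TZVP//B3LYP-D3(BJ)/def2-SVP in the gas phase. For this quantity, the blind forecast of 45.0 kcal/mol for the barrier in electronic energy above the minimum at the reactant end of the path at ωB97M-V/def2-TZVP//B3LYP-D3(BJ)/def2-SVP in the gas phase lies 14.0 kcal/mol under the calculated value.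

One question is left: where on the way from ring to fragments does the saddle point stand? Lengths alone do not tell you this, so you look at how the bonding itself has changed. A word on the tools: the bond orders are of Wiberg's kind, in the IAO basis and the charges are IAO charges, at B3LYP-D3(BJ)/def2-SVP. For the carbon-carbon bond, C2-C7 has covered 71% of the way to its product bond order at the transition state. For the acyl-oxygen bond, O4-C3 has covered 41% of the way to its product bond order. The two bonds that gain double-bond character show a C2-C3 bond order of 1.30 and a C7-O4 bond order of 1.44. The calculation also attaches a synchronicity of 0.73 at the transition state. If you want one figure for the breaking pair, on average the two breaking bonds stand at 56% of their change in bond order at the transition state. As to the place of the saddle point, the blind forecast that the transition state would be late does not hold: this is a central transition state.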